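How does this step run, and how high is its barrier: `C[CH2:7]C.N[N:2](N)[CH:4]=O>>C[CH:7](C)[CH:4]=O.N[NH:2]N`?

Let us read the drawn structures before anything else. On the left stands propane, `C[CH2:7]C`. Its central carbon, C7, carries two methyl groups and two hydrogens, and one of those hydrogens is H7. The partner is `N[N:2](N)[CH:4]=O`. Its central nitrogen, N2, carries two amino groups and a formyl group. The formyl carbon, C4, is joined to N2, to a doubly bonded oxygen and to one hydrogen. On the right, `C[CH:7](C)[CH:4]=O` has C4 on C7 where H7 stood. Beside it, `N[NH:2]N` has the former H7 on N2 where C4 stood. So two bonds form, C7-C4 and H7-N2, and two break, C7-H7 and N2-C4. The methyl groups, the amino groups and the carbon-oxygen double bond are drawn the same on both sides. No formal charge is drawn on any atom. At the transition state the reacting atoms form a ring of four atoms.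

Here is how one would reason from the structures alone. The forecaster reasoned that the moving hydrogen would have to bridge two centres with poor overlap. The forecaster thought that the strong C7-H7 bond would be largely gone at that stage. The forecaster thought that the partial amide character of N2-C4 would add to the cost of breaking it. The forecaster judged that the two methyl groups on C7 would give little help. The forecaster reasoned that the two amino groups should make N2 a reasonable acceptor of hydrogen. The forecaster expected a barrier typical of neutral alkane carbon-hydrogen activation by a closed-shell organic partner.

The forecaster expected C7-H7 to stretch and H7 to approach N2 before N2-C4 let go. The forecaster argued that the amide-like N2-C4 would be the stiffest part and that it would yield only once N2 had begun to bond to H7 and C7 had come close to C4. The forecaster pictured an asymmetric path that would run in two stages through one saddle: hydrogen transfer would come first, then carbon-carbon bond formation with nitrogen-carbon cleavage would follow. The forecaster expected a late transition state, with a geometry that would already resemble the products.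

Now we walk the path from the reactant end. Two conventions come first. Unless something else is named, an energy here is an electronic energy at B3LYP-D3(BJ)/def2-SVP in the gas phase, and a barrier is counted from the complex of the two partners. By bond order is meant the Wiberg bond order in the IAO basis, by charge the IAO charge.

Where does the highest point of the climb lie? The transition state comes at 34% of the stretch of the path in which the bonds change. Look there at the four bonds of the ring. 34% into the stretch of the path in which the bonds change, the electronic energy at B3LYP-D3(BJ)/def2-SVP in the gas phase stands at 76.9 kcal/mol above the complex of the two partners; C7-C4 is 2.16 Å long (bond order 0.38), H7-N2 is 1.22 Å long (0.49), C7-H7 is 1.52 Å long (0.27), N2-C4 is 1.60 Å long (0.73).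

For the climb to the transition state, the calculation arrives at a barrier in electronic energy above the complex of the two partners at B3LYP-D3(BJ)/def2-SVP in the gas phase that comes to 76.9 kcal/mol. Right beside it stands a barrier in electronic energy above the complex of the two partners at ωB97M-V/def2-TZVP//B3LYP-D3(BJ)/def2-SVP in the gas phase that comes to 79.0 kcal/mol. Now the matter of height. The blind forecast of 62.0 kcal/mol for the barrier in electronic energy above the complex of the two partners at B3LYP-D3(BJ)/def2-SVP in the gas phase was 14.9 kcal/mol too low.

How far has each bond come at the transition state? At the transition state, C7-H7 is further along than N2-C4, and at the transition state, N2-C4 and C7-C4 are about equally far along. On its place among the bond changes, the blind forecast that the transition state would be late does not hold: judged by how far the bond changes have come, the transition state is central.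

What of H7, which moves from C7 to N2? C7-H7 reaches half of its change at 30% of the stretch of the path in which the bonds change, and H7-N2 reaches half of its change at 33% of that stretch. Along the path C7-H7 and H7-N2 change together. Now the sequence across the ring. The blind forecast that C7-H7 would change before N2-C4 along the path has the numbers leaning for it: they put C7-H7 ahead, though not by enough on every measure for a firm call. The forecast that the path would run in two stages does not hold: the path has a single stage.

Next, look at C4, where C7-C4 forms and N2-C4 breaks. 76% into the stretch of the path in which the bonds change, the electronic energy at B3LYP-D3(BJ)/def2-SVP in the gas phase stands at 31.9 kcal/mol above the complex of the two partners; C7-C4 is 1.59 Å long (bond order 0.91), H7-N2 is 1.02 Å long (0.89), C7-H7 is 2.35 Å long (0.00), N2-C4 is 1.87 Å long (0.42). The point at 76% of that stretch is not the path's end: its energy stands 14.3 kcal/mol above the minimum at the product end of the path. The step carries a reaction energy of 17.6 kcal/mol in electronic energy between the minima at the two ends of the path at B3LYP-D3(BJ)/def2-SVP in the gas phase.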